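A: How high is the barrier in this molecule?

B: Start with the drawing. `[CH2:8]1[N:7]([S:3]([c:2]2ccc(cc2)OC)(=O)=O)[CH2:6][CH2:1][N:5]([CH2:4]1)[C@@H](C)c1nc(c2c(n1)cccc2)OC1CCCCC1`

A: I see a benzene ring with a methoxy group opposite C2, and C2 is bonded to the sulfonyl sulfur S3. S3-N7 then leads into a saturated ring. Across that ring, N5 carries a branched carbon with a methyl group and a quinazoline, and the quinazoline bears a cyclohexyloxy group.

B: The moving part is that saturated ring, read as C8-C4-N5-C1-C6-N7, and C8 closes back onto N7. The step is a piperazine ring passing out of its chair.

A: What supplied the numbers?

B: The source of both geometries and energies is a neural network potential, OrbMol v2.

A: Tell me the blind forecast first.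

B: The forecaster started from the familiar cost of leaving a chair in a saturated ring: eclipsing around the ring bonds at the crest, then a partly relieved twist-boat with residual eclipsing and some cross-ring crowding. The forecaster reasoned that the shorter carbon-nitrogen bonds were offset by nitrogens having fewer hydrogens to eclipse, so the bare ring ought to behave like cyclohexane or a little softer. At N7 the arylsulfonyl group drew the lone pair toward sulfur and flattened the atom, and the forecaster judged that cheap torsions there let the crest put its flattest region at that end, which lowered the barrier a little. At N5 the forecaster placed the branched group equatorial in the chair and let it stay pseudo-equatorial in the twist-boat, with nitrogen free to invert. That group therefore charged only a small penalty, from the methyl and the heteroaryl ring brushing the hydrogens on C4 and C1, and this won back part of the sulfonyl softening. The cyclohexyloxy and methoxy groups were taken as spectators, though the forecaster allowed that attraction between the folded aryl groups in the gas phase could shift things a little.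

A: And the calculation?

B: Gas-phase electronic energy is meant, measured from the first minimum. The step takes a climb of 10.1 kcal/mol to the saddle point. The barrier rests on one starting conformer.

A: Where does it arrive?

B: The ring starts as a chair and finishes as a twist-boat. The step ends 4.3 kcal/mol above its start. That leaves a return barrier of 5.8 kcal/mol.

A: What else moves, and how does N5 sit?

B: S3-N7 turns as well on the way. At the transition state the angle sum at N5 comes to 344°; it is about 350° in the chair and about 345° in the twist-boat.

A: What stands behind these energies?

B: The potential was trained to match ωB97M-V with def2-TZVPD.

A: How did the forecast do?

B: The guess for the barrier, 9.5 kcal/mol, was 0.6 kcal/mol too low. The guess for end minus start, 5.5 kcal/mol, lay 1.2 kcal/mol too high.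

A: Where does the path go from the end of this step?

B: This is the first leg of a ring inversion; the way on to the other chair was not computed.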